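`C[C:2](=[O:1])/[C:9](N)=[C:5](/C)[NH2:3]`

C2-C5, C9-O1, C9-C5 and C2-O1 are the bonds at issue in `C[C:2](=[O:1])/[C:9](N)=[C:5](/C)[NH2:3]>>C[C:2]12[O:1][C:9]1(N)[C:5]2(C)[NH2:3]`. The bonds that change in this step: a carbon-carbon bond forms, a carbon-oxygen bond forms, a carbon-carbon double bond becomes a single bond and a carbon-oxygen double bond becomes a single bond; the members of its class, steps that start from one molecule, drawn from a public data set and recomputed here, share this pattern. The class takes in which changing bonds share an atom and leaves out all else in a structure; in size the members go up to 9 non-hydrogen atoms.

The reactant is an open chain: a methyl ketone whose carbonyl carbon C2, double-bonded to O1, is attached to C9, and C9 is in turn double-bonded to C5. C9 carries an amino group that has no label in the drawing. C5 carries a methyl group and the amino group of N3. O1 is bonded to C2 alone and bears no hydrogen. In the step, C2-C5 forms between the carbonyl carbon and the alkene carbon that bears N3, and C9-O1 forms between the carbonyl oxygen and the alkene carbon that bears the unlabelled amino group. C9-C5 drops to a single bond, and C2-O1 drops to a single bond. The product holds no double bond. It is bicyclic, with two three-membered rings, one of C2, O1 and C9, the other of C2, C5 and C9, fused along their common edge. O1 now bridges C2 and C9, C2 bears its methyl group on the ring fusion, and C5 keeps both of its substituents on a ring carbon joined to C2 and C9.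

The two barriers are taken from the minimum at the reactant end of the path; one level serves throughout, B3LYP-D3(BJ)/def2-SVP in the gas phase, for geometries and harmonic frequencies too; in this class one molecule passes through the saddle point. A barrier with zero-point energy is the electronic barrier plus the change in the energy that vibrations retain at absolute zero. -1.3 kcal/mol: that is the correction of this step, whose barrier is 83.1 kcal/mol in electronic energy and 81.8 kcal/mol with zero-point energy. In the 107 steps counted for this class the median correction is -1.6 kcal/mol, four in five from -2.5 kcal/mol to -1.0 kcal/mol; this step's correction lies inside that range. A margin of 0.9 kcal/mol around the electronic barrier less 1.6 kcal/mol took in at least four in five of these steps: keep it for a further step. 83.1 kcal/mol less 1.6 kcal/mol leaves 81.5 kcal/mol; computed: 81.8 kcal/mol; the gap, 0.3 kcal/mol, lies inside the margin.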